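The groups at the reacting atoms can be read straight off the drawing: `Clc1ccc([C:5]#[N+:8][S-:4])cc1.CO[C:7]#[C:6]C>>CO[c:7]1[c:5](-c2ccc(Cl)cc2)[n:8][s:4][c:6]1C`. As drawn, from left to right, this step is a 1,3-dipolar cycloaddition of a nitrile sulfide to an alkyne.

In the nitrile sulfide, C5 carries a phenyl ring with a chlorine at the position opposite the attachment. C5 is joined by a triple bond to N8, which bears the formal plus charge. N8 is joined in turn to S4, the end atom, which bears the formal minus charge and has no other substituent. The reacting chain of this molecule therefore runs C5, N8, S4, with the aryl group at one end and a bare sulfur at the other.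

The alkyne is unsymmetrical. Its triple bond, C7-C6, has a methoxy group on C7, attached through oxygen, and a methyl group on C6. Neither alkyne carbon has a hydrogen on it. The two ends of the alkyne are thus different, and the drawing says which end goes where: C5 pairs with C7, the carbon with the methoxy group, and S4 pairs with C6, the carbon with the methyl group.

Two bonds form in this step: C5-C7, a new carbon-carbon bond, and S4-C6, a new carbon-sulfur bond. No bond breaks as drawn. C5-N8 drops to a double bond, and C7-C6 drops to a double bond. The product is an isothiazole, a five-membered ring of one sulfur, one nitrogen and three carbons, neutral as drawn, with the chlorophenyl group on C5, the methoxy group on C7 and the methyl group on C6.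

Gas phase, electronic energies, barriers from the separated molecules; the geometries come from B3LYP-D3(BJ)/def2-SVP. From B3LYP/def2-SVP to B3LYP-D3(BJ)/def2-SVP this step's barrier goes from 17.5 kcal/mol to 9.3 kcal/mol: by -8.2 kcal/mol. Over 298 steps of the class, computed alike, that change has a median of -8.1 kcal/mol; its middle eight tenths run from -10.0 kcal/mol to -6.1 kcal/mol: this step lies inside that span. For a next step of this class computed alike: add the class's median to the barrier at B3LYP/def2-SVP and allow for 2.0 kcal/mol: so near the sum came to the barrier at B3LYP-D3(BJ)/def2-SVP in eight of ten or more of these steps. For this step the sum is 9.4 kcal/mol and the barrier at B3LYP-D3(BJ)/def2-SVP 9.3 kcal/mol: 0.1 kcal/mol apart, within the allowance.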